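`O=[C:5]1[CH2:3][C:8](C(F)(F)F)=[CH:4][C@@H:7](c2ccccc2)[O:2]1`

Start with the groups around the reacting atoms. C7 carries the phenyl group and the ring oxygen O2. C8 carries the trifluoromethyl group and stands in the drawn double bond to C4. C5 is the carbonyl carbon, bonded to O2 and to the methylene C3, and C3 is bonded to C8 on its other side. The lactone `O=C1CC(C(F)(F)F)=C[C@@H](c2ccccc2)O1` has a six-membered ring.

Which bonds change? The reaction is `O=[C:5]1[CH2:3][C:8](C(F)(F)F)=[CH:4][C@@H:7](c2ccccc2)[O:2]1>>O=[C:5]=[O:2].FC(F)(F)[C:8](=[CH2:3])/[CH:4]=[CH:7]/c1ccccc1`. Two bonds break, C3-C5 and C7-O2, and carbon dioxide leaves. C3-C8, C4-C7 and O2-C5 each rise to a double bond, while C8-C4 drops to a single bond. What remains is a diene with the phenyl group at one end and a methylene end at the other.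

Where do the two paths part? They make and break the same bonds, and they go by the name of the alkene at C4-C7. The E-alkene path ends in `C=C(/C=C/c1ccccc1)C(F)(F)F`, the Z-alkene path in `C=C(/C=C\c1ccccc1)C(F)(F)F`.

What might one expect from the structures alone? The forecaster reasoned that the phenyl group on C7 would decide the geometry of the new alkene. The forecaster pictured that group in a pseudo-equatorial place on the E-alkene path. The forecaster pictured it folded pseudo-axially over the forming diene on the Z-alkene path. The forecaster mistakenly thought that this fold would press the phenyl ring against the hydrogen on C4 and the trifluoromethyl group on C8; both point outward, and the fold turns the phenyl ring towards the methylene C3 instead. The forecaster reasoned that twisting would also reduce conjugation on that path. The forecaster expected that the E-alkene path would have the lower barrier. The forecaster judged that the gap would be of the size of an axial-versus-equatorial placement of a phenyl group with a trifluoromethyl neighbour.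

Barriers are counted from the reactant at its lowest located minimum; unless something else is named they are given in electronic energy, in the gas phase, at ωB97M-V/def2-TZVP//B3LYP-D3(BJ)/def2-SVP. On the order of the two barriers: the blind forecast that the E-alkene path would have the lower barrier holds: the barrier in electronic energy above the reactant at its lowest located minimum at ωB97M-V/def2-TZVP//B3LYP-D3(BJ)/def2-SVP in the gas phase on the Z-alkene path, 48.1 kcal/mol, is higher than that on the E-alkene path, 41.2 kcal/mol. The blind forecast of 3.5 kcal/mol for the gap by which the E-alkene path would lie below the other, both barriers taken in electronic energy above the reactant at its lowest located minimum at ωB97M-V/def2-TZVP//B3LYP-D3(BJ)/def2-SVP in the gas phase, came out 3.4 kcal/mol too small.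

How do the two paths stand in the calculation? Here the barrier in electronic energy above the reactant at its lowest located minimum at ωB97M-V/def2-TZVP//B3LYP-D3(BJ)/def2-SVP in the gas phase of the Z-alkene path lies 6.9 kcal/mol above that of the E-alkene path. The E-alkene path is favoured over the Z-alkene path, of the paths computed.

What do the two transition states look like? By bond order is meant the Wiberg bond order in the IAO basis, by charge the IAO charge, at B3LYP-D3(BJ)/def2-SVP. The E-alkene saddle point shows 1.73 Å for C3-C5 and 2.25 Å for C7-O2 at the E-alkene transition state. The Z-alkene saddle point shows 1.80 Å for C3-C5 and 2.28 Å for C7-O2 at the Z-alkene transition state.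

How far has each breaking bond come? At the E-alkene transition state, C3-C5 is less advanced than C7-O2, and at the Z-alkene transition state, C3-C5 is less advanced than C7-O2. As for the place of the saddle point along the path, the transition state is central in both paths.

What sets the two transition states apart? The two paths are about the same in the C7-O2 distance, the charge on C3, the charge on C7, the charge on O2 and the charge on C5, all at the transition state. The bond left to compare is C3-C5: C3-C5 at the E-alkene transition state, 1.73 Å, is shorter than that bond at the Z-alkene transition state, 1.80 Å.

Does the C3-C5 distance at the transition state go along with the barrier here?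

In this pair the lower barrier in electronic energy above the reactant at its lowest located minimum at ωB97M-V/def2-TZVP//B3LYP-D3(BJ)/def2-SVP in the gas phase goes with the shorter C3-C5 distance at the transition state.

Now to the products of the two paths. Setting carbon dioxide and each diene against the lactone, the calculation has the reaction energy in electronic energy between the separate, relaxed molecules of the two sides at ωB97M-V/def2-TZVP//B3LYP-D3(BJ)/def2-SVP in the gas phase on the E-alkene path, 0.1 kcal/mol, is lower than that on the Z-alkene path, 3.4 kcal/mol.

The calculation also holds a second pair of barriers: the barrier in electronic energy above the reactant at its lowest located minimum at B3LYP-D3(BJ)/def2-SVP in the gas phase on the Z-alkene path, 39.9 kcal/mol, is higher than that on the E-alkene path, 33.2 kcal/mol.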